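Start with what stays put: the lactam ring with its own ring alkene, the hydroxamic acid at the end of the arm on that ring, the fluorophenyl group and both mesityl rings all come through this step untouched. Here is the step: `[Ru:4]<-1([Cl:5])(<-[CH:3](=[CH2:2]1)CN1C(C(CCC(=O)NO)=CCC1)=O)(=[CH:1]c1ccc(F)cc1)([Cl:6])<-[C]1N(C=CN1c1c(cc(C)cc1C)C)c1c(C)cc(C)cc1C>>[Ru:4]1([Cl:5])([Cl:6])(<-[C]2N(c3c(C)cc(C)cc3C)C=CN2c2c(cc(C)cc2C)C)[C@H:3](CN2C(C(=CCC2)CCC(NO)=O)=O)[CH2:2][C@@H:1]1c1ccc(F)cc1`. At the start Ru4 holds a dimesityl imidazolylidene carbene and two chloride ligands. Ru4 also carries C1, the carbene carbon, which holds the fluorophenyl group and one hydrogen. C2 is the terminal end of the bound alkene, and C3 carries the methylene that leads to the lactam nitrogen. The step is the closure of a four-membered ring from a ruthenium carbene and a bound alkene. In the drawing C1-C2 forms; the side-on hold of the alkene gives way to a bond from C3 to Ru4. Keep those labels at hand for everything below. Behind energies and coordinates stands the neural network potential OrbMol v2; OrbMol v2 approximates ωB97M-V/def2-TZVPD, and a small network taught at that level on similar steps corrected both geometries and energies. All three points were computed with paired spins, as a singlet.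

The forecaster saw the structures, the type of step, the method and a remark on the start, but no number. The forecaster began with the alkene already held on a neutral metal, which left no ligand to lose and no charge to separate. It read the closure as an allowed, nearly symmetric event in which the bonds from Ru4 to C3 and from C1 to C2 grew together, and it took such closures on ruthenium to be easy, with the strongly donating carbene ligand feeding the metal and the chlorides supporting the new ring. It saw C2 as the unhindered end, able to reach C1 at little cost. It then weighed the fluorophenyl group on C1 and the methylene arm on C3, both beside the metal, against the mesityl rings and chlorides, and it allowed a somewhat taller barrier than plain ethylene would give. The fluorine it set aside, though it charged a little for the aryl group losing its conjugation with C1. It judged ring strain and lost conjugation roughly paid for by the new sigma bonds, which left the step a touch uphill, with a saddle point early to central and the forming bond still long.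

What does the closure cost? Barriers are counted from the starting minimum, as gas-phase electronic energy. The step takes a climb of 1.7 kcal/mol to the saddle point. One starting conformer underlies the barrier. The second minimum sits 6.0 kcal/mol below the first. That leaves a return barrier of 7.7 kcal/mol. In one direction, forward or back, the barrier lies near the error of the method. The electronic energies hold no zero-point energy. Now set the forecast beside those figures. The guess for the barrier, 8.0 kcal/mol, turned out 6.3 kcal/mol too high. The guess for end minus start, 1.5 kcal/mol, turned out 7.5 kcal/mol too high.

How far along is the top? C1-C2 goes from 2.14 Å at the top to 1.57 Å at the finish. For C1-C2 at the saddle the guess, 2.14 Å, equals what was computed. The other ring edges travel with it. C3-C2 moves from 1.36 Å at the outset to 1.41 Å at the top and to 1.60 Å at the finish. Ru4-C1 passes from 1.84 Å at the outset to 1.86 Å at the top and to 1.97 Å at the finish. Ru4-C3 goes from 2.13 Å at the top to 1.93 Å at the finish. Ru4-C2 goes from 2.29 Å at the top to 2.20 Å at the finish. At the end C2 is within reach of Ru4, a contact that is not drawn. Finally, check the angles at the metal. The angle C1-Ru4-C3 passes from 111° through 98° at the top to 89°. The angle Cl6-Ru4-Cl5 reads 174° at the top, against 173° at the outset and 178° at the finish. Just this step of the cycle was calculated.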